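`C[Si](C)(C)C[C:7]([C-:1](C#N)[N+:5](C)=[CH2:3])=[O:8]`

The bonds that have to be made and broken lie among the labelled atoms C1, N5, C3, C7 and O8 of this reaction: `C[Si](C)(C)C[C:7]([C-:1](C#N)[N+:5](C)=[CH2:3])=[O:8]>>C[Si](C)(C)C[C:7]1=[C:1](C#N)[N:5](C)[CH2:3][O:8]1`. The step drawn here, read from left to right, is a ring closure of an acyl azomethine ylide to a 4-oxazoline. In the reactant, C1 carries the formal negative charge and a cyano group, and it is bonded to both N5 and C7. N5 carries the formal positive charge and a methyl group, and it is double-bonded to C3, a methylene end. C7 is a carbonyl carbon, double-bonded to O8 and bearing a trimethylsilylmethyl group. The chain O8, C7, C1, N5, C3 is open, with O8 and C3 at its two ends. C3-O8 forms. No bond is lost outright: N5-C3 drops to a single bond, C7-O8 drops to a single bond, and C1-C7 rises to a double bond. The product is neutral and has a new five-membered ring, in which C3 bears both N5 and O8 and the ring double bond joins C1 to C7. Gas phase, electronic energies, barriers from the reactant at its lowest located minimum; the geometries come from B3LYP-D3(BJ)/def2-SVP. 9.1 kcal/mol at B3LYP-D3(BJ)/def2-SVP, 9.0 kcal/mol at B3LYP-D3(BJ)/def2-TZVP: this step's barrier moves by -0.1 kcal/mol between the two. The moves of 55 steps computed alike in its class have the median -0.4 kcal/mol; eight of ten of those steps lie between -1.2 kcal/mol and +0.2 kcal/mol: this step lies inside that span. A small median move, -0.4 kcal/mol: the allowance is what to mind; the class's median added to the barrier at B3LYP-D3(BJ)/def2-SVP estimates the barrier at B3LYP-D3(BJ)/def2-TZVP for a next step computed alike, 0.8 kcal/mol being the allowance: in eight of ten cases or more a counted step stayed within the allowance. Before anything is added, this step's two barriers stand 0.1 kcal/mol apart; the sum comes to 8.7 kcal/mol with the median, 0.3 kcal/mol away: within the allowance; on this step the median added makes the miss larger, not smaller. This step is itself among the 55 steps counted.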